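The substrate is the formate ester of a secondary propargylic alcohol: one carbon carries a methyl group, a terminal ethynyl group and the formyloxy group. The product is an allenyl formate. The labelled reaction is `C[C@H:3]([C:8]#[CH:5])[O:4][CH:9]=[O:2]>>C[CH:3]=[C:8]=[CH:5][O:2][CH:9]=[O:4]`. As drawn, O2-C5 forms and C3-O4 breaks, and the reacting atoms make up a ring of six atoms at the transition state.

The IAO charges on the labelled atoms, at B3LYP-D3(BJ)/def2-SVP, in e, each at the reactant end of the path, at the transition state and at the product end: C5 -0.20, -0.05, -0.01; C8 -0.04, -0.25, -0.03; C3 0.08, 0.10, -0.12; O4 -0.34, -0.38, -0.41; C9 0.40, 0.43, 0.40; O2 -0.42, -0.36, -0.30.

C8 is the inner carbon of the alkyne, joined to the carbinol carbon C3 on one side and to the terminal carbon C5 on the other, and it ends as the central carbon of the allene; of the three places it is at the transition state that C8 is most negative: by 0.21 e against the reactant end of the path, by 0.22 e against the product end. C5 is the alkyne terminus that bears the hydrogen, the atom to which the carbonyl oxygen O2 of the formate becomes attached; the largest shift toward positive charge among the labelled atoms on the way to the transition state is C5's: 0.15 e.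

The Wiberg bond orders (IAO basis, at B3LYP-D3(BJ)/def2-SVP) of the bonds that change, again at the reactant end of the path, the transition state and the product end: O2-C5 0.01, 0.48, 0.97; C3-O4 0.89, 0.54, 0.01; C8-C5 2.88, 2.26, 1.88; C3-C8 1.04, 1.26, 1.92; O4-C9 1.11, 1.43, 1.85; C9-O2 1.83, 1.49, 1.07.

O2-C5 joins the formyl oxygen to the alkyne terminus, while C3-O4 is the ester link at the carbinol carbon; the bonds that form or break have come about equally far at the transition state: between 40% and 50% of their change in bond order. Over the bonds that form or break (O2-C5 and C3-O4), and not over those that only change their order, the synchronicity at the transition state comes to 0.89; at 1 all of them would have gone through the same share of their change in bond order.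

The Wiberg orders of an atom's own changing bonds, summed at the reactant end of the path, then at the transition state, then at the product end: C8 (C8-C5 and C3-C8): 3.92, 3.52, 3.80, with its lowest value at the transition state; C5 (O2-C5 and C8-C5): 2.89, 2.74, 2.85, with its lowest value at the transition state. Lowest at the transition state, by 0.10 or more against both ends, in 95, neither lowest nor highest by that much in 5, highest in 0: that is how the sum of the orders of an atom's changing bonds stands in every 100 labelled atoms, in the steps computed for this set as this one was, that have two or more such bonds and are more negative at the transition state than at either end of the path; C8 is among the 95 with the lowest sum at the transition state.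

For this passage of the formate group from the carbinol carbon to the alkyne terminus the calculation finds a barrier of 40.5 kcal/mol in electronic energy above the minimum at the reactant end of the path at ωB97M-V/def2-TZVP//B3LYP-D3(BJ)/def2-SVP in the gas phase.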